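Which bonds have to be made and which broken in `C[C:2](/[CH:1]=[C:8](/c1c(F)c(F)c(F)c(F)c1F)[CH:7]=[CH2:5])=[C:3]=O>>C[C:2]1=[CH:1][C:8](c2c(F)c(F)c(F)c(F)c2F)=[CH:7][CH2:5][C:3]1=O`?

The step drawn here, read from left to right, is a six-electron ring closure of a dienylketene to a cyclohexa-2,4-dienone.

Take the new bond on the product side: C3-C5 forms, and it joins the ketene carbon that bears the oxygen to the open end of the vinyl group. No pair of atoms comes apart. Every other change is a change of order between atoms that remain bonded. C3-C2 drops to a single bond, C1-C8 drops to a single bond, and C7-C5 drops to a single bond. C2-C1 rises to a double bond, and C8-C7 rises to a double bond.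

Now look at the molecule on the left, which is an open chain. C3 carries the oxygen and is doubly bonded to C2, and these two carbons make up the ketene. C2 also bears a methyl group and is linked to C1, which bears one hydrogen. C8 bears the pentafluorophenyl group and links C1 to C7, which bears one hydrogen. C5 bears two hydrogens at the end of the chain.

The molecule on the right is a six-membered carbon ring with a carbonyl group on it. C5 is the one ring carbon without a double bond, and it lies between C3 and C7. C3 is the carbonyl carbon, with C2 and C5 as its neighbours. C8, with the pentafluorophenyl group, stands opposite C3 in the ring.

All energies are electronic energies in the gas phase; reaction energies are differences between the minima at the two ends of the path; both levels are run on one set of geometries, from B3LYP-D3(BJ)/def2-SVP.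

The reaction energy of this step is -33.8 kcal/mol at B3LYP-D3(BJ)/def2-SVP, -30.7 kcal/mol at B3LYP-D3(BJ)/def2-TZVP: a shift of +3.1 kcal/mol.

For this class (67 counted steps), the shift has its median at +2.7 kcal/mol; +2.2 kcal/mol to +3.1 kcal/mol holds eight of ten; among those counted, this step lies at the upper end of that span.

On a further step of the class, the class's rule gives that step's reaction energy at B3LYP-D3(BJ)/def2-TZVP as the one at B3LYP-D3(BJ)/def2-SVP plus 2.7 kcal/mol; 0.5 kcal/mol is the margin (how far that span reaches from its median); the margin is on the shift between the two levels alone, not on how accurate either level is.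

This step by the rule: -33.8 kcal/mol plus 2.7 kcal/mol comes to -31.1 kcal/mol; at B3LYP-D3(BJ)/def2-TZVP the calculation gives -30.7 kcal/mol; the two values lie 0.4 kcal/mol apart, inside the margin.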